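In `C/[C:7](O)=[C:2](/[OH:6])[CH2:4]C` the double bond joins C7 and C2. C7 bears a methyl group and a hydroxyl group. C2 bears the hydroxyl oxygen O6 and the ethyl group, whose methylene carbon is C4.

What must change to reach `[H]/[O+:6]=[C-:2]\[C:7](C)(O)[CH2:4]C`? There the ethyl group stands on C7, which now carries four single bonds: to methyl, to hydroxyl, to C4 and to C2. So C4-C7 forms and C4-C2 breaks. C2 keeps only C7 and O6 as neighbours and is drawn with a negative formal charge, O6 with a positive one. The drawn bond C2-C7 drops to a single bond and C2-O6 rises to a double bond.

What does the saddle point look like? The migrating carbon C4 and the two carbons between which it moves, C2 and C7, form a ring of three atoms there. The saddle point and the minima on both sides of it were optimised at B3LYP-D3(BJ)/def2-SVP in the gas phase; the other levels are single points on those geometries.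

How high is the climb for this shift of an ethyl group, and how does the number move from one level to the next? A convention is needed for the energies: what follows is electronic energy at B3LYP-D3(BJ)/def2-SVP in the gas phase wherever nothing else is named, with each barrier counted from the minimum at the reactant end of the path.

Going through the levels by name, the barrier in electronic energy above the minimum at the reactant end of the path in the gas phase, always with the saddle point and the minima on both sides as optimised at B3LYP-D3(BJ)/def2-SVP, comes to 79.5 kcal/mol at B3LYP-D3(BJ)/def2-SVP, 80.8 kcal/mol at B3LYP/def2-SVP and 77.0 kcal/mol at M06-2X/def2-TZVP.

What does the product cost at the geometry's own level? The calculation gives a reaction energy of 45.0 kcal/mol in electronic energy between the minima at the two ends of the path at B3LYP-D3(BJ)/def2-SVP in the gas phase. The second level gives a reaction energy of 46.1 kcal/mol in electronic energy between the minima at the two ends of the path at B3LYP/def2-SVP//B3LYP-D3(BJ)/def2-SVP in the gas phase. The third level gives a reaction energy of 44.3 kcal/mol in electronic energy between the minima at the two ends of the path at M06-2X/def2-TZVP//B3LYP-D3(BJ)/def2-SVP in the gas phase.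

What does the dispersion term do to the barrier? According to the calculation, at B3LYP-D3(BJ)/def2-SVP, in electronic energy, the D3(BJ) dispersion term lowers the barrier, counted from the minimum at the reactant end of the path, by 1.3 kcal/mol.

And what does the change to the third level do? Here, in electronic energy in the gas phase, the change from B3LYP-D3(BJ)/def2-SVP to M06-2X/def2-TZVP//B3LYP-D3(BJ)/def2-SVP lowers the barrier, counted from the minimum at the reactant end of the path, by 2.5 kcal/mol.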